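`CC(C)[C:5]#[N+:6][O-:2].C/[CH:9]=[CH:3]/C=O>>CC(C)[C:5]1=[N:6][O:2][C@@H:9](C)[C@@H:3]1C=O`

`CC(C)[C:5]#[N+:6][O-:2].C/[CH:9]=[CH:3]/Br>>CC(C)[C:5]1=[N:6][O:2][C@@H:9](C)[C@@H:3]1Br`

One class holds both reactions shown: taken from left to right as drawn, either one is a 1,3-dipolar cycloaddition of a nitrile oxide to an alkene.

Same in both: the nitrile oxide, with its atoms C5, N6 and O2 in a row and an isopropyl group on C5, and a methyl group on C9 of the alkene partner. Left-hand side of each reaction: two separate molecules, that nitrile oxide and an alkene with the double bond C3-C9. In the formyl member the alkene carries a formyl group on C3; in the bromo member it carries a bromine atom on C3. That is the one group changed. Right-hand side of each reaction: a single molecule, a five-membered ring running through C5, N6, O2, C9 and C3. Two bonds stand there that the left-hand side lacks: C5-C3 and O2-C9. No bond between labelled atoms is gone outright. C5-N6, drawn triple on the left, drops to a double bond, and C3-C9 drops to a single bond. The formal charges on N6 and O2 are gone too. The changed group sits right on C3, an atom whose bonds change: on the left-hand side it hangs on one end of the double bond, and on the right-hand side it hangs on a ring carbon bonded to both C5 and C9.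

Structures are not part of the comparison: reactants and products are those optimised at B3LYP-D3(BJ)/def2-SVP for both levels; which member has the lower, that is the more negative, reaction energy is said only for differences above 1.0 kcal/mol; only the level changes; the reaction energies stay electronic and in the gas phase; for both members the reaction energy is taken between the separate, relaxed molecules of the two sides, right-hand side less left-hand side.

Taken at M06-2X/def2-TZVP, the reaction energy is -40.9 kcal/mol in the formyl member's case and -46.7 kcal/mol in the bromo member's; the difference comes to 5.8 kcal/mol, and the lower value belongs to the bromo member.

For the reaction energy at ωB97M-V/def2-TZVP the calculation returns -44.9 kcal/mol for the formyl member and -50.9 kcal/mol for the bromo member; the two differ by 6.0 kcal/mol, with the bromo member the lower.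

The bromo member's reaction energy less the formyl member's equals the energy of an exchange on paper, in which the bromo member's reaction runs forwards and the formyl member's backwards.

Between M06-2X/def2-TZVP and ωB97M-V/def2-TZVP the shifts in reaction energy are -4.0 kcal/mol for the formyl member, -4.2 kcal/mol for the bromo member; that takes the difference from -5.8 kcal/mol to -6.0 kcal/mol: a change of 0.2 kcal/mol.

For this class the count runs over 865 pairs, which draw on 961 reactions: by size, reaction energies shift by 4.3 kcal/mol in the median and differences change by 0.3 kcal/mol; eight in ten differences change by no more than 0.7 kcal/mol; a lower member can be named at M06-2X/def2-TZVP in 595 pairs: at ωB97M-V/def2-TZVP the same member is lower in 561, the other in none, and the call is too close in 34; this pair is part of that count.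

If a further pair from the class is to be judged, estimate the difference at ωB97M-V/def2-TZVP by the one at M06-2X/def2-TZVP; eight times out of ten the two lie within 0.7 kcal/mol; the lower member stays the lower in 561 of 595 pairs that can be ranked; the 0.3 kcal/mol of a difference compares with 4.3 kcal/mol for a reaction energy on its own: at least double; the counts compare one setting with the other and give no verdict on either level.

This pair's own difference changes by 0.2 kcal/mol between the two settings, within the rule's 0.7 kcal/mol; the ranking is the same both times: the bromo member lies lower at M06-2X/def2-TZVP and at ωB97M-V/def2-TZVP.

How often such an estimate holds was counted on some computed cases of the class; for further cases it may hold less often.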